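Notes to self on a forecast made without any numbers. The forecaster could see the two drawn structures, the list of bonds that change, the level of theory and the medium. It could see no energy, no length and no bond order.

The reactant is `C[C:6](=O)[C:4](=O)O[CH:9]=[C:5](C)C` and the product is `C[C:6](=O)[C:5](C)(C)[CH:9]1O[C:4]1=O`. Reading the drawings: C6 is the acetyl carbon, C4 the ester carbonyl carbon next to it, C9 the alkene carbon on the ester oxygen, and C5 the alkene carbon with two methyl groups. C4-C6 breaks. C6-C5 forms, and C4-C9 forms, which closes a three-membered ring of C4, C9 and the oxygen. C5-C9 drops to a single bond. The reacting atoms C4, C6, C5 and C9 make a ring of four at the saddle point.

Now the reasoning of the forecast. The forecaster reasoned that the bond between two carbonyl carbons should be weak for a single bond, and it thought that this would help only slightly. It expected the small ring with its carbonyl group and the new quaternary carbon to put the product well above the reactant. On the barrier, the forecaster concluded that the step should be very costly. The forecaster inferred that a transition state of such a step would look like the product, so it expected a late one. The forecaster argued that the two methyl groups should make C5 a poor acceptor for the incoming acetyl carbon, so it expected C6-C5 to be the longer of the two forming bonds. It thought that C4-C9 should be shorter, and it reasoned that ring closure would be enforced once the bond between the carbonyl carbons loosened.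

Next, the geometry. The calculation gives lengths of 1.90 Å for C4-C9 and 1.94 Å for C6-C5 and 2.33 Å for C4-C6 at the transition state. For the two forming bonds side by side: C6-C5 at the transition state, 1.94 Å, is longer than C4-C9, 1.90 Å.

For anything beyond lengths I need a convention: charges are IAO charges and bond orders are Wiberg bond orders in the IAO basis, at B3LYP-D3(BJ)/def2-SVP on the data set's geometries. At the saddle point the calculation gives a C4-C9 bond order of 0.30 at the transition state and a C6-C5 bond order of 0.44. The breaking bond shows a C4-C6 bond order of 0.22, and the former double bond shows a C5-C9 bond order of 1.23. On how far each has come: C4-C9 stands at 31% of its change in bond order, and C6-C5 stands at 47% of its change in bond order. For the breaking bond, C4-C6 stands at 76% of its change in bond order. Comparing it with each forming bond: at the transition state, C4-C6 is further along than C4-C9, and C4-C6 is further along than C6-C5 at the transition state. As an overall figure, the three forming and breaking bonds have made 51% of their change in bond order on average at the transition state. The charges on the two carbonyl carbons come out as 0.31 e on C4 and 0.36 e on C6.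

Then the energies, with the convention stated once: unless something else is named, an energy here is an electronic energy at B3LYP-D3/TZVP in the gas phase, and a barrier is counted from the reactant as the data set optimised it on its own. The RGD1 data set reports no path followed from this saddle point at a DFT level; it assigned the saddle point to this reaction with a trained classifier; the energies, at B3LYP-D3/TZVP, are the set's own, and the bond orders and charges are ours, at B3LYP-D3(BJ)/def2-SVP on the set's geometries. The calculation gives a barrier in electronic energy at B3LYP-D3/TZVP in the gas phase (above the reactant as the data set optimised it on its own) that comes to 85.6 kcal/mol. Between the two sides it gives a 16.2 kcal/mol reaction energy in electronic energy at B3LYP-D3/TZVP in the gas phase (between the molecules of the two sides, each as the data set optimised it on its own). For the way back it gives a reverse barrier in electronic energy at B3LYP-D3/TZVP in the gas phase (above the product as the data set optimised it on its own) that comes to 69.4 kcal/mol.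

Now item by item. On the ring-closing bond: the blind forecast of 1.95 Å for C4-C9 at the transition state was 0.05 Å too long, which counts as a hit. On the bond to the acetyl carbon: the forecast of 2.15 Å for C6-C5 was 0.21 Å too long. On the look of the transition state: the blind forecast that the transition state would be late does not hold: this is a central transition state. On the barrier: the blind forecast of 50.0 kcal/mol for the barrier in electronic energy at B3LYP-D3/TZVP in the gas phase (above the reactant as the data set optimised it on its own) was 35.6 kcal/mol too low.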